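Both paths start from the same two molecules, phenyldiazomethane `c1ccc([CH:2]=[N+:1]=[N-:7])cc1` and the alkyne `C[C:4]#[C:3]C(F)(F)F`, and both join them into a ring of five atoms. In the diazo compound the chain runs from C2 through N1 to N7: C2 carries a hydrogen and the phenyl group, N1 bears a formal positive charge and the terminal N7 a formal negative one. In the alkyne a triple bond joins C3 and C4; C3 carries the trifluoromethyl group and C4 the methyl group. The two ends of the chain, C2 and N7, each have to bond to one alkyne carbon, so the new ring consists of C2, N1, N7, C3 and C4 on either path. Two bonds form in each case. In the drawn products C2-N1 drops to a single bond, and C3 and C4 are joined by a double bond. C2 keeps its hydrogen and its phenyl group in both.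

The fork lies in which end of the chain meets which alkyne carbon. Path 2 is drawn as `c1ccc([CH:2]=[N+:1]=[N-:7])cc1.C[C:4]#[C:3]C(F)(F)F>>C[C:4]1=[C:3](C(F)(F)F)[C@H:2](c2ccccc2)[N:1]=[N:7]1`: C2-C3 forms and N7-C4 forms. Its ring has C2 beside the carbon with the trifluoromethyl group and N7 on the carbon with the methyl group. Path 1 takes the opposite pairing, `c1ccc([CH:2]=[N+:1]=[N-:7])cc1.C[C:4]#[C:3]C(F)(F)F>>C[C:4]1=[C:3](C(F)(F)F)[N:7]=[N:1][C@H:2]1c1ccccc1`: C2-C4 forms and N7-C3 forms. Its product `C[C:4]1=[C:3](C(F)(F)F)[N:7]=[N:1][C@H:2]1c1ccccc1` has C2 beside the carbon with the methyl group and N7 on the carbon with the trifluoromethyl group. The two products are regioisomers, built from identical atoms with a different order of ring substituents. Several questions are open. How high is the barrier of each pairing, counted from one common zero? How does charge sit on N7, C3 and C4 at each transition state? What reaction energy does each ring come to?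

The transition states come next, and a convention is needed for them: the bond orders are of Wiberg's kind, in the IAO basis and the charges are IAO charges, at B3LYP-D3(BJ)/def2-SVP. At each transition state the reacting atoms form a ring of five atoms. On the position of these saddle points along the path, the transition state is early in both paths. Setting the two structures side by side, the two paths are about the same in the mean share of their change in bond order that the two forming bonds have made, the charge on C2 and the synchronicity, all at the transition state.

Energies now enter the account, and the level is ωB97M-V/def2-TZVP//B3LYP-D3(BJ)/def2-SVP in the gas phase, the energies are given in electronic energy and a barrier is counted from the separated molecules, unless something else is named. Both pairings start from the separated diazo compound and alkyne, the zero for each barrier. For the two computed saddle points, from path 2 to path 1 the barrier in electronic energy above the separated molecules at ωB97M-V/def2-TZVP//B3LYP-D3(BJ)/def2-SVP in the gas phase goes up by 1.4 kcal/mol, from 12.2 kcal/mol to 13.6 kcal/mol. On this basis, path 2 is favoured over path 1, of the paths computed.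

What sets the two transition states apart? N7 is the atom to ask about next: it bonds to C4 on path 2 and to C3 on path 1. For this terminal nitrogen, the charge on N7 at the transition state of path 2, -0.10 e, is more negative than that at the transition state of path 1, -0.06 e. The alkyne carbons come next. Path 2 has -0.17 e on C3 at the transition state of path 2 and 0.00 e on C4. Path 1 shows -0.01 e on C4 at the transition state of path 1 and -0.16 e on C3.

Both drawn products hold a double bond between C3 and C4 inside the ring, and they differ in where the two substituents of that bond stand relative to C2 and N7. For the two finished rings, the reaction energy in electronic energy between the separate, relaxed molecules of the two sides at ωB97M-V/def2-TZVP//B3LYP-D3(BJ)/def2-SVP in the gas phase on path 2, -56.0 kcal/mol, is lower than that on path 1, -54.8 kcal/mol.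

The pair of barriers can also be read from the method that supplied the geometries, and there the barrier in electronic energy above the separated molecules at B3LYP-D3(BJ)/def2-SVP in the gas phase on path 1, 10.8 kcal/mol, is higher than that on path 2, 8.4 kcal/mol.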